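Given the reaction `C/[N:2]=[N+:7](\C)[N-:8]C(=O)C(F)(F)F.N#CC[CH:5]=[CH2:3]>>C[N:2]1[N:7](C)[N:8](C(=O)C(F)(F)F)[CH2:3][C@H:5]1CC#N`, the forecaster reasoned that the two ends of the three-nitrogen chain should differ. The step drawn here, read from left to right, is a 1,3-dipolar cycloaddition of an azimine to an alkene. Partner A is `C/[N:2]=[N+:7](\C)[N-:8]C(=O)C(F)(F)F`, which bears N2, N7 and N8, and partner B is `[CH2:3]=[CH:5]CC#N`, which bears C3 and C5. In partner A, N7 carries the formal positive charge and N8 the formal negative charge. N2 and N7 each bear a methyl group, and N8 bears the trifluoroacetyl group. In partner B, C3 is the terminal methylene end and C5 bears the cyanomethyl group. The bonds N2-C5 and N8-C3 form, N2-N7 drops to a single bond, and C5-C3 drops to a single bond. The product `CN1[C@H](CC#N)CN(C(=O)C(F)(F)F)N1C` holds a five-membered ring of three nitrogens and two carbons.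

The forecaster reasoned that the trifluoroacetyl group draws the negative charge of N8 into its carbonyl and that this reduces the nucleophilicity of that nitrogen. It reasoned that N8 would still carry the largest coefficient of the filled frontier orbital of the dipole. The forecaster judged C3 to be the most accessible and most electron-poor end of the alkene because of the inductive pull of the adjacent cyanomethyl group. The forecaster thought that N2 would have the harder approach to the substituted carbon C5, and it judged C5 to be less electrophilic. A clearly uneven transition state should result, with N8-C3 the shorter of the two forming bonds and N2-C5 the longer. On the barrier, the forecaster reasoned that the dipole is not strongly stabilized. It reasoned that the alkene is essentially unactivated and that the acyl group dampens the reactivity of the dipole. The forecaster judged that these points would fix the barrier above the prereaction complex. The forecaster pictured both forming bonds still beyond their final lengths and the carbons already pyramidalizing. It concluded that the transition state would be central.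

The optimised saddle point has N2-C5 measuring 2.13 Å at the transition state. The forecast of 2.40 Å for N2-C5 is 0.27 Å longer than the calculated value. The other new bond shows N8-C3 measuring 2.03 Å. The forecast of 2.15 Å for N8-C3 is 0.12 Å longer than the calculated value and counts as a hit. The path ends with N2-C5 measuring 1.45 Å at the product end of the path and N8-C3 measuring 1.47 Å.

The charges are IAO charges and the bond orders are of Wiberg's kind, in the IAO basis, at B3LYP-D3(BJ)/def2-SVP. At the saddle point the new bonds have an N2-C5 bond order of 0.41 at the transition state and an N8-C3 bond order of 0.42. The bonds drawn double in the two partners show an N2-N7 bond order of 1.33 and a C5-C3 bond order of 1.43. N2-C5 stands at 41% of its change in bond order, and N8-C3 stands at 43% of its change in bond order. The two forming bonds have made 42% of their change in bond order on average. On the position of the saddle point along the path: the blind forecast that the transition state would be central holds: the transition state is central. Along the path the bonds change in one stage, and the calculation has a synchronicity of 0.97 at the transition state. N8-C3 and N2-C5 are about equally far along at the transition state.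

Next comes the electron flow between the partners. In the frontier orbitals, the gap from the HOMO of partner B to the LUMO of partner A at B3LYP-D3(BJ)/def2-SVP, 5.0 eV, is smaller than the gap from the HOMO of partner A to the LUMO of partner B at B3LYP-D3(BJ)/def2-SVP, 6.9 eV. Partner A has taken up 0.07 e of charge at the transition state, and partner B has given up 0.07 e of charge at the transition state.

The energies remain. Barriers are counted from the complex of the two partners; unless something else is named they are given in electronic energy, in the gas phase, at M06-2X/def2-TZVP//B3LYP-D3(BJ)/def2-SVP. This step's numbers are for its endo transition state. Across the whole step the calculation arrives at a -20.8 kcal/mol reaction energy in electronic energy between the minima at the two ends of the path at M06-2X/def2-TZVP//B3LYP-D3(BJ)/def2-SVP in the gas phase. For the deformation of the two partners, the electronic distortion energy of partner A at B3LYP-D3(BJ)/def2-SVP in the gas phase, 9.5 kcal/mol, is smaller than that of partner B, 12.3 kcal/mol. Against this stands an electronic interaction energy of -17.3 kcal/mol between the two distorted partners at the transition state at B3LYP-D3(BJ)/def2-SVP in the gas phase. Keeping the structures of the saddle point and of the minima on both sides as B3LYP-D3(BJ)/def2-SVP gave them, the barrier in electronic energy above the complex of the two partners in the gas phase is 19.8 kcal/mol at B3LYP-D3(BJ)/def2-SVP, 23.7 kcal/mol at B3LYP-D3(BJ)/def2-TZVP, 26.7 kcal/mol at ωB97M-V/def2-TZVP, 25.3 kcal/mol at ωB97X-D/6-311+G(d,p) and 27.2 kcal/mol at M06-2X/def2-TZVP. The blind forecast of 19.0 kcal/mol for the barrier in electronic energy above the complex of the two partners at M06-2X/def2-TZVP//B3LYP-D3(BJ)/def2-SVP in the gas phase lies 8.2 kcal/mol under the calculated value.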